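The forecaster had no number from the calculation to go on; it could see the drawn molecules, the bonds that change, the level and the medium. Read the way a chemist reads a scheme, the step is `CO/[CH:4]=[CH:6]/[CH:8]=[CH2:2].FC(F)[CH:5]=[O:9]>>CO[C@@H:4]1[CH:6]=[CH:8][CH2:2][C@@H:5](C(F)F)[O:9]1`. As drawn, from left to right, this step is a hetero-Diels-Alder reaction of a diene with a heterodienophile. Partner A is `[CH2:2]=[CH:8]/[CH:6]=[CH:4]/OC`, which bears C2, C4, C6 and C8, and partner B is `[O:9]=[CH:5]C(F)F`, which bears C5 and O9.

Start with what the drawing gives. Partner A is a chain of four carbons, C4, C6, C8 and C2, with double bonds at C4-C6 and C8-C2, and C4 carries the methoxy group. Partner B has the double bond C5-O9, and C5 carries the difluoromethyl group. Two bonds form, C2-C5 and C4-O9, and a six-membered ring closes with O9 in it. C8-C6 rises to a double bond, while C2-C8, C6-C4 and C5-O9 each drop to a single bond.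

The forecaster reasoned that the methoxy group on C4 would raise the electron density of partner A with the largest coefficient at the far end C2. It reasoned that the difluoromethyl group would draw electron density from the carbonyl and make C5 a good electrophilic site. The oxygen would stay the nucleophilic end of partner B. The forecaster expected C2 to reach toward C5 first and expected the bond from O9 to C4 to lag. The forecaster argued that this matched pairing should lower the barrier compared with an unactivated case. The forecaster pictured the carbon-carbon distance as that of a typical partly formed bond. The carbon-oxygen distance should stay long since that bond would form mostly after the saddle point. The forecaster concluded that the saddle point would lie early since the lagging bond would be so underdeveloped and the ring closure would still be far off.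

Now to the optimised structures. The saddle point of this step has a single imaginary frequency of 434i cm-1. It is the exo transition state, and its reacting atoms form a ring of six atoms. In the finished ring the two new bonds come to a C2-C5 distance of 1.52 Å at the product end of the path and a C4-O9 distance of 1.41 Å. Back at the saddle point, the carbon-carbon bond has a C2-C5 distance of 2.02 Å at the transition state. The forecast of 2.05 Å for C2-C5 turned out 0.03 Å too long, which counts as a hit. For the carbon-oxygen bond, the same structure has a C4-O9 distance of 2.19 Å. The forecast of 2.45 Å for C4-O9 turned out 0.26 Å too long.

Distances are one measure of how far the bonds have come, and bond orders are another. Bond orders are Wiberg bond orders in the IAO basis and charges are IAO charges, at B3LYP-D3(BJ)/def2-SVP. The two forming bonds carry a C2-C5 bond order of 0.48 at the transition state and a C4-O9 bond order of 0.22. Along the chain of partner A the computed structure has a C8-C6 bond order of 1.43, a C2-C8 bond order of 1.39 and a C6-C4 bond order of 1.38. The carbonyl of partner B stands at a C5-O9 bond order of 1.47. C2-C5 has covered 47% of the way to its product bond order, and C4-O9 has covered 22% of the way to its product bond order. The two forming bonds have made 34% of their change in bond order on average. The blind forecast that the transition state would be early holds: the saddle point is early.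

What about the sequence of events? Along the path the bonds change in one stage, and along the path C2-C5 changes before C4-O9. The structure has a synchronicity of 0.65 at the transition state. Looking at the atoms in motion, C2-C5 makes up 81% of the stretching of the two forming bonds in the imaginary mode, and C4-O9 makes up 19% of the stretching of the two forming bonds in the imaginary mode.

Which orbital pair sits closest? Partner A has the HOMO of partner A at -5.8 eV at B3LYP-D3(BJ)/def2-SVP and the LUMO of partner A at -0.5 eV at B3LYP-D3(BJ)/def2-SVP. Partner B has the HOMO of partner B at -7.8 eV at B3LYP-D3(BJ)/def2-SVP and the LUMO of partner B at -1.9 eV at B3LYP-D3(BJ)/def2-SVP. The gap from the HOMO of partner A to the LUMO of partner B at B3LYP-D3(BJ)/def2-SVP, 3.9 eV, is smaller than the gap from the HOMO of partner B to the LUMO of partner A at B3LYP-D3(BJ)/def2-SVP, 7.3 eV.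

How much charge has moved between the two molecules? Partner A has given up 0.32 e of charge at the transition state, and partner B has taken up 0.32 e of charge at the transition state. Atom by atom, the carbonyl of partner B starts with 0.23 e on C5 at the reactant end of the path and -0.35 e on O9. At the saddle point these become 0.13 e on C5 at the transition state and -0.50 e on O9.

That leaves the energy of the step, the number a synthetic chemist asks for. The setting, unless another is named: electronic energy, ωB97X-D/def2-SVP//B3LYP-D3(BJ)/def2-SVP, the gas phase, with a barrier measured from the separated molecules. For the whole step the calculation has a reaction energy of -42.4 kcal/mol at ωB97X-D/def2-SVP//B3LYP-D3(BJ)/def2-SVP in the gas phase, in electronic energy, between the separate, relaxed molecules of the two sides. What does it cost to bring the two molecules into shape, and what comes back from their contact? The 22.2 kcal/mol of electronic energy to distort partner A, the 15.4 kcal/mol of electronic energy to distort partner B and the electronic interaction energy of -30.5 kcal/mol between them add up to the barrier of 7.1 kcal/mol in electronic energy above the separated molecules at B3LYP-D3(BJ)/def2-SVP in the gas phase. For the climb itself, the calculation gives a 10.3 kcal/mol barrier at ωB97X-D/def2-SVP//B3LYP-D3(BJ)/def2-SVP in the gas phase, in electronic energy, above the separated molecules. The blind forecast of 16.0 kcal/mol for the barrier in electronic energy above the separated molecules at ωB97X-D/def2-SVP//B3LYP-D3(BJ)/def2-SVP in the gas phase turned out 5.7 kcal/mol too high.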